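`C[CH:4](C)[C:5](C)(C)[Se@:9](C)=[O:8]`

In the reaction as drawn, two methyl groups and the hydrogen H4 sit on C4, and two methyl groups and the selenium atom Se9 sit on C5: `C[CH:4](C)[C:5](C)(C)[Se@:9](C)=[O:8]>>C[C:4](C)=[C:5](C)C.C[Se:9][OH:8]`.

As drawn, from left to right, this step is a selenoxide syn elimination.

The reactant, `C[CH:4](C)[C:5](C)(C)[Se@:9](C)=[O:8]`, is an open-chain molecule, and no ring stands anywhere in it as drawn. Its carbon skeleton is built around the bond between C4 and C5, the two neighbouring carbons of the reaction. C4 is a tertiary carbon, joined to three carbons and to H4. C5 is a quaternary centre in the sense that it bears no hydrogen: its four neighbours are C4, two methyl carbons and Se9. Se9 bears three groups: C5, a methyl group and O8. It is drawn with a double bond to O8 and with a defined configuration, and the structure carries no formal charges. O8 is terminal, bonded to Se9 alone. Along the bonds of the reactant, the five named atoms form an unbroken chain, running from H4 through C4, C5 and Se9 to O8. The hydrogen on one carbon and the selenium on the other therefore stand on adjacent atoms.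

One molecule on the left gives two on the right, and two bonds break. H4-C4 breaks, and C5-Se9 breaks. H4-O8 is the one new bond, and it belongs to the selenium product, `C[Se:9][OH:8]`, where O8 is now a hydroxyl oxygen on Se9, which keeps its methyl group. Se9-O8 drops to a single bond, and C4-C5 rises to a double bond in the hydrocarbon product, `CC(C)=C(C)C`, an alkene in which each of these two carbons bears two methyl groups.

In this class one molecule passes through the saddle point; level, geometries and harmonic frequencies: B3LYP-D3(BJ)/def2-SVP, gas phase; both barriers count from the reactant at its lowest located minimum.

Zero-point energy is what a molecule's vibrations keep at absolute zero; a barrier takes in its change from starting point to saddle point.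

This reaction's barrier: 16.8 kcal/mol in electronic energy, 13.3 kcal/mol with zero-point energy; the correction is -3.5 kcal/mol.

69 reactions of the class are counted: their median correction is -3.6 kcal/mol, and four of five run from -3.9 kcal/mol to -3.3 kcal/mol.

A margin of 0.3 kcal/mol around the electronic barrier less 3.6 kcal/mol took in at least four in five of these reactions: keep it for a further reaction.

Here: 16.8 kcal/mol less 3.6 kcal/mol leaves 13.2 kcal/mol, against 13.3 kcal/mol computed: 0.1 kcal/mol apart, inside the margin. B3LYP-D3(BJ)/def2-SVP puts this step's electronic barrier too low: on the same geometries ωB97M-V/def2-TZVP gives 26.1 kcal/mol.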